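The bonds to be made and broken are read from the labelled equation `C[C@@H:8]1[CH:3]=[C:2](C(=O)C(F)(F)F)[CH2:9][N:1]=[N:7]1>>C/[CH:8]=[CH:3]/[C:2](C(=O)C(F)(F)F)=[CH2:9].[N:1]#[N:7]`. Two bonds break, C8-N7 and C9-N1. Nothing new is joined: no pair of unbonded atoms ends up bonded. The other four changes are changes of bond order at bonds already present. C8-C3 rises to a double bond, and C2-C9 rises to a double bond. N1-N7 rises to a triple bond. C3-C2 drops to a single bond. The reactant `C[C@@H:8]1[CH:3]=[C:2](C(=O)C(F)(F)F)[CH2:9][N:1]=[N:7]1` is a six-membered ring of C8, C3, C2, C9, N1 and N7, with its nitrogen-nitrogen double bond and its carbon-carbon double bond opposite each other. Every one of the six ring bonds changes, so no ring remains in the products. C8 and C9 are the two saturated ring carbons, each standing between the carbon-carbon double bond and the nitrogen pair. C8 carries the methyl group and one hydrogen and is a stereocentre as drawn, while C9 is a methylene carbon. C2 carries the trifluoroacetyl group and C3 carries one hydrogen. The two breaking bonds are different as drawn: C8-N7 ends at the methyl-bearing carbon and C9-N1 at the methylene carbon. The products are dinitrogen `N#N` and the open-chain diene `[CH2:9]=[C:2](/[CH:3]=[CH:8]/C)C(=O)C(F)(F)F`, a chain of the four carbons C8, C3, C2 and C9 with a double bond at each end. C8 is an alkene carbon there, so the stereocentre of the reactant is lost. The C8-C3 double bond is drawn trans, with the methyl group and C2 on opposite sides. The methyl and trifluoroacetyl groups keep their bonds, no hydrogen changes its carbon, and every species is neutral as drawn. Written with curved arrows, the change takes three electron pairs round the ring. Read in reverse, the equation is the addition of dinitrogen across the ends C8 and C9 of the diene. How high is the saddle point on this path?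

No structure was relaxed in a solvent: each number there rests on single points at the gas-phase geometries and is set against the gas phase; energies are electronic, at B3LYP-D3(BJ)/def2-SVP, the barrier counted from the minimum at the reactant end of the path; 0.5 kcal/mol or less counts as about the same. In the calculation, the loss of dinitrogen from the ring has a barrier of 7.5 kcal/mol in the gas phase. The conductor-like model raises the barrier by 1.6 kcal/mol in acetonitrile and raises it by 0.9 kcal/mol in toluene. SMD raises the barrier by 2.4 kcal/mol in acetonitrile and raises it by 1.2 kcal/mol in toluene. For acetonitrile SMD leaves the barrier 0.8 kcal/mol above the conductor-like model's, the larger of the two gaps between the models. Charges are IAO charges. The labelled atoms are the six ring atoms as drawn, the carbons C8, C3, C2 and C9 and the nitrogens N1 and N7; at them C8-N7 and C9-N1 break, C8-C3 and C2-C9 rise to double bonds, N1-N7 rises to a triple bond and C3-C2 drops to a single bond. At the transition state the labelled atoms bear about as much charge, signs aside, as at the reactant end of the path. In every 100 steps computed alike whose labelled atoms bear about as much charge, signs aside, at the transition state, acetonitrile in the conductor-like model lowers the barrier in 55, raises it in 12 and leaves it about the same in 33: this step belongs to the 12 with the higher barrier; in SMD acetonitrile raises this step's barrier.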